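`[N-:1]=[N+:9]=[O:6].c1ccc([C:3]#[CH:7])nc1`

The ring of atoms in which the bonds change runs through N1, N9, O6, C7 and C3 in `[N-:1]=[N+:9]=[O:6].c1ccc([C:3]#[CH:7])nc1>>c1ccc(-[c:3]2[n:1][n:9][o:6][cH:7]2)nc1`. As drawn, from left to right, this step is a 1,3-dipolar cycloaddition of nitrous oxide to an alkyne. Two molecules stand on the left. One is an open chain of three atoms, N1, N9 and O6, drawn with a double bond on each side of N9. N1, at one end of the chain, carries the formal negative charge, N9 at its centre carries the formal positive charge, and O6 is the oxygen at the other end. The other molecule is an ethynylpyridine, a pyridine ring with a terminal alkyne on the carbon next to the ring nitrogen. Its triple bond joins C3 and C7. C3 bears the pyridine ring and C7 bears a single hydrogen. One molecule stands on the right: an oxadiazole, a five-membered ring of two carbons, two nitrogens and one oxygen, uncharged as drawn. Two bonds are new on the product side. N1-C3 joins the negatively charged end of the chain to the alkyne carbon bearing the pyridine ring, and O6-C7 joins the oxygen end to the carbon bearing the hydrogen. No bond between labelled atoms is gone. C7-C3, a triple bond on the left, stands on the right as a ring bond, and O6-N9 and N9-N1, double bonds on the left, stand there as ring bonds too. Each reaction energy is the difference between the separate, relaxed molecules of the two sides: what the product side has, less what the reactant side has; a single level serves throughout, B3LYP-D3(BJ)/def2-SVP in the gas phase, for geometries and harmonic frequencies too; in this class two molecules become one. This step's reaction energy is -49.2 kcal/mol in electronic energy and -45.5 kcal/mol with zero-point energy: a correction of +3.7 kcal/mol. Zero-point energy is what vibrations hold even at absolute zero, and the correction is its change from the reactant side to the product side; one molecule made from two has more vibrations than the two had together. Across all classes, over 30,156 computed steps in which two molecules become one (none larger than 28 non-hydrogen atoms), the correction has a median of +4.5 kcal/mol, and four in five lie between +3.4 kcal/mol and +5.6 kcal/mol; a step of an unknown class can go by the rule by the count of molecules: add 4.5 kcal/mol to its electronic reaction energy, with a margin of 1.1 kcal/mol. That margin comes from the classes counted, most of them cycloadditions, and holds less often outside them. +3.6 kcal/mol is the median correction of 119 counted steps of this one class; four in five of them lie from +3.3 kcal/mol to +3.8 kcal/mol; the step told here stands inside that range. The class's rule gives a further step's reaction energy with zero-point energy as its electronic reaction energy plus 3.6 kcal/mol, and its margin is 0.3 kcal/mol, and at least four in five of the counted corrections lie that near the median; it is the correction's spread that the margin measures: how accurate the reaction energy is at this level is another matter. Here the rule by the count of molecules yields -44.7 kcal/mol and the calculation -45.5 kcal/mol: a gap of 0.8 kcal/mol, inside that rule's margin of 1.1 kcal/mol. The class's rule, worked likewise: -49.2 kcal/mol plus 3.6 kcal/mol gives -45.6 kcal/mol, and that lies 0.1 kcal/mol from the computed -45.5 kcal/mol, inside the class's margin of 0.3 kcal/mol; here the class's rule comes nearer.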